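Ring-forming step, notes to self, starting from the drawings. One molecule is `CC(=O)[N-:8][N+:9](C)=[CH2:3]`: N8 carries an acetyl group and a formal negative charge, N9 next to it carries a methyl group and a formal positive charge, and C3 is a plain methylene end double-bonded to N9. The other molecule is `O=[N+]([O-])[CH:5]=[CH2:4]`, an alkene of two carbons: C5 bears the nitro group and one hydrogen, and C4 is the unsubstituted methylene end. So the reacting set is a row of three atoms, N8, N9 and C3, on one side and a pair of atoms, C4 and C5, on the other.

The whole step as drawn: `CC(=O)[N-:8][N+:9](C)=[CH2:3].O=[N+]([O-])[CH:5]=[CH2:4]>>CC(=O)[N:8]1[N:9](C)[CH2:3][C@H:5]([N+](=O)[O-])[CH2:4]1`. Now read the labels across the arrow. C3 ends up bonded to C5, the carbon with the nitro group, and N8 ends up bonded to C4, the methylene end. Two bonds form in this one step, and no bond breaks as drawn. The product is a five-membered ring running N8, N9, C3, C5, C4 and back to N8, and the nitrogen-nitrogen bond of the starting molecule stays in it. C5 stands between the two methylene carbons and is bonded to neither nitrogen. The formal charges on N8 and N9 are gone in the product, which leaves two neutral ring nitrogens, while the nitro group keeps its own pair of formal charges as drawn. C5 carries four different substituents in the product, and the drawing gives it one definite configuration. The transition state of this step is exo.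

Each number in a solvent rests on single points at the gas-phase geometries, in electronic energy at B3LYP-D3(BJ)/def2-SVP, and is set against the gas phase; the barrier is counted from the complex of the two partners; up to 0.5 kcal/mol counts as about the same. The calculation finds a barrier of 2.8 kcal/mol in the gas phase. The acetyl group on N8 and the nitro group on C5 stay intact as drawn. With the conductor-like model, acetonitrile lowers the barrier by 1.3 kcal/mol; toluene lowers it by 0.6 kcal/mol. With SMD, acetonitrile lowers the barrier by 1.4 kcal/mol; toluene lowers it by 0.6 kcal/mol. The methyl group stays on N9 from reactant to product. The conductor-like model and SMD lie within 0.5 kcal/mol of each other in the barrier, for each solvent. The charges are IAO charges. The labelled atoms are C3, N9 and N8 of the one molecule and C4 and C5 of the other, as drawn: C3-C5 forms, N8-C4 forms, C3-N9 drops to a single bond and C5-C4 drops to a single bond. The labelled atoms bear 0.12 e less charge, whatever its sign, at the transition state than at the reactant end of the path. Of every 100 steps computed alike whose labelled atoms bear over 0.10 e less charge, signs aside, at the transition state, acetonitrile in the conductor-like model lowers the barrier in 31, leaves it about the same in 36 and raises it in 33: this step is one of the 31 with the lower barrier; in SMD acetonitrile lowers this step's barrier.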